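`[CH2:3]=[O+:5][O-:7].C1CC1C[OH:4]`

At the top of the climb, how much of its hold on the hydrogen has O4-H4 given up?

The step as drawn is `[CH2:3]=[O+:5][O-:7].C1CC1C[OH:4]>>C1CC1C[O:4][CH2:3][O:5][OH:7]`. As drawn, from left to right, this step is an addition of the O-H bond of a single water or alcohol molecule across a carbonyl oxide, computed in the gas phase. Partner A is `[CH2:3]=[O+:5][O-:7]`, which bears C3, O5 and O7, and partner B is `[OH:4]CC1CC1`, which bears O4 and H4.

Start with the structures. Partner A is an open chain of three atoms: C3 is doubly bonded to O5, and O5 is singly bonded to O7. O5 carries a formal positive charge and O7 a formal negative one. C3 bears two hydrogens and no other group. Partner B has a three-membered carbon ring, and a methylene group links that ring to its hydroxyl group. On the product side, the formal charges are gone and a chain runs from the methylene carbon through O4, C3, O5 and O7 to H4.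

Two bonds form, C3-O4 and O7-H4, and O4-H4 breaks. C3-O5 drops to a single bond. Does the move of H4 to O7 run as a separate stage from the attack of O4 on C3? Along the path the bonds change in one stage, and along the path O7-H4 and O4-H4 change together.

How long are the three bonds at the saddle point? The optimised structure has C3-O4 at 2.04 Å and O7-H4 at 1.63 Å and O4-H4 at 1.03 Å at the transition state. Bond orders are Wiberg bond orders in the IAO basis and charges are IAO charges, at B3LYP-D3(BJ)/def2-SVP. For the bond that gives up H4, the calculation has O4-H4 with a bond order of 0.68 at the transition state, and O4-H4 has made 13% of its change in bond order. Turning to the attack on carbon, C3-O4 has made 29% of its change in bond order, and at the transition state, C3-O4 is further along than O4-H4. Where on the path does this point lie? The three forming and breaking bonds have made 18% of their change in bond order on average at the transition state, and this is an early transition state.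

Which partner gives electrons on the way there? Partner B has given up 0.11 e of charge at the transition state, and partner A has taken up 0.11 e of charge at the transition state. The frontier orbitals come next: the gap from the HOMO of partner A to the LUMO of partner B at B3LYP-D3(BJ)/def2-SVP, 8.2 eV, is larger than the gap from the HOMO of partner B to the LUMO of partner A at B3LYP-D3(BJ)/def2-SVP, 4.7 eV.

Now for the energies. What follows is free energy (low modes after Grimme, 1 M) at ωB97M-V/def2-TZVP on geometries from B3LYP-D3(BJ)/def2-SVP in the gas phase, with each barrier counted from the separated molecules, wherever nothing else is named. What does it cost to bend each partner into shape? The electronic distortion energy of partner A at B3LYP-D3(BJ)/def2-SVP in the gas phase, 11.1 kcal/mol, is larger than that of partner B, 2.6 kcal/mol. Against this cost stands an electronic interaction energy of -25.6 kcal/mol between the two distorted partners at the transition state at B3LYP-D3(BJ)/def2-SVP in the gas phase.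

How high is the climb from the separated partners? The calculation gives a 3.2 kcal/mol barrier at ωB97M-V/def2-TZVP//B3LYP-D3(BJ)/def2-SVP in the gas phase, in free energy (low modes after Grimme, 1 M), above the separated molecules. And where does the step end? It closes with a reaction energy of -41.5 kcal/mol at ωB97M-V/def2-TZVP//B3LYP-D3(BJ)/def2-SVP in the gas phase, in free energy (low modes after Grimme, 1 M), between the separate, relaxed molecules of the two sides.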